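What does this step do to its atoms, how far apart do two kinds of calculation put its barrier, and what do I allow for on a next step of its kind?

Let us begin with the groups on the reacting atoms, as the drawing gives them: `C[B:9](C)[CH2:7][C:5](c1ccccc1)=[O:4]>>C[B:9](C)[O:4][C:5](c1ccccc1)=[CH2:7]`. As drawn, from left to right, this step is a 1,3-shift of boron from carbon to oxygen in an alpha-boryl ketone.

Take the left side one atom at a time. B9 carries two methyl groups, and its third bond goes to C7. C7 is a methylene carbon: besides its two hydrogens, it has B9 on one side and C5 on the other. C5 is the carbonyl carbon. It bears a phenyl ring, joined through one ring carbon, and a double bond to O4. O4, the ketone oxygen, has C5 as its one neighbour. Read along the backbone, the reacting atoms make a chain of four, B9, C7, C5 and O4, with boron at one end and oxygen at the other. No formal charge is drawn on any atom, and both sides of the arrow hold the same atoms.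

Now the bonds. One bond forms and one breaks: B9-O4 forms and B9-C7 breaks. Two further bonds change their order: C7-C5 rises to a double bond, and C5-O4 drops to a single bond.

In the product, O4 bridges B9 and C5, and C7 is a methylene end bearing its two hydrogens. Boron has three bonds on both sides of the arrow. The phenyl ring remains on C5 and the two methyl groups remain on B9.

Both barriers are electronic energies in the gas phase, counted from the reactant at its lowest located minimum, on geometries from B3LYP-D3(BJ)/def2-SVP. -0.8 kcal/mol: by so much this step's barrier moves from B3LYP-D3(BJ)/def2-SVP, 8.9 kcal/mol, to ωB97M-V/def2-TZVP, 8.1 kcal/mol. The 41 steps of its class computed alike show -1.8 kcal/mol in the median for that change, eight of ten between -2.7 kcal/mol and -0.8 kcal/mol: this step lies at the upper edge of that span. What to allow for on a next step of this class computed alike: 1.0 kcal/mol around the barrier at B3LYP-D3(BJ)/def2-SVP with the class's median added, as in eight of ten or more of these steps. On this step itself 8.9 kcal/mol with the median added gives 7.1 kcal/mol, 1.0 kcal/mol from the 8.1 kcal/mol at ωB97M-V/def2-TZVP: within that allowance; without the median added the miss is 0.8 kcal/mol; this step is one of the 41 steps counted.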